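`COC(=O)[C:7]1(C(=O)OC)[CH2:9][N:4]1c1cc(F)cc(F)c1`

Question: what barrier does the calculation give for the step below at each level of theory applied to its optimised structures, and by how much does that number differ from level to level?

Start with the structures. C7 is a ring carbon that carries two methyl ester groups. Its neighbour C9 is a methylene carbon with two hydrogens and no other substituent. N4, the third ring atom, carries a phenyl ring with fluorine at both positions meta to the nitrogen. These three atoms make up a three-membered ring, and the reaction as drawn is `COC(=O)[C:7]1(C(=O)OC)[CH2:9][N:4]1c1cc(F)cc(F)c1>>COC(=O)[C-:7](C(=O)OC)[N+:4](c1cc(F)cc(F)c1)=[CH2:9]`. C7-C9 breaks, and N4-C9 rises to a double bond. The right-hand side has no three-membered ring, and it bears a formal positive charge on N4 and a formal negative charge on C7, which still carries both ester groups.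

As drawn, from left to right, this step is a ring opening of an aziridine to an azomethine ylide.

The saddle point of this step and the minima on both sides were optimised at B3LYP-D3(BJ)/def2-SVP in gas phase, and each further level is a single-point energy on those geometries. Three questions are open. How high is the barrier at the level of the geometries? What barrier comes from B3LYP-D3(BJ)/def2-TZVP, which keeps the functional and changes the basis set? What barrier comes from ωB97X-D/def2-TZVP, which has another functional on that same basis set?

The answer begins with the level of the geometries. What follows is electronic energy at B3LYP-D3(BJ)/def2-SVP in the gas phase wherever nothing else is named, with each barrier counted from the reactant at its lowest located minimum. For breaking C7-C9, the calculation gives a 29.3 kcal/mol barrier in electronic energy above the reactant at its lowest located minimum at B3LYP-D3(BJ)/def2-SVP in the gas phase. The step as a whole comes with an 8.0 kcal/mol reaction energy in electronic energy between the separate, relaxed molecules of the two sides at B3LYP-D3(BJ)/def2-SVP in the gas phase.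

The second level keeps the functional and changes the basis set. Here the step has a 29.1 kcal/mol barrier in electronic energy above the reactant at its lowest located minimum at B3LYP-D3(BJ)/def2-TZVP//B3LYP-D3(BJ)/def2-SVP in the gas phase. Its two sides are separated by a 7.0 kcal/mol reaction energy in electronic energy between the separate, relaxed molecules of the two sides at B3LYP-D3(BJ)/def2-TZVP//B3LYP-D3(BJ)/def2-SVP in the gas phase. In electronic energy in the gas phase, the change from B3LYP-D3(BJ)/def2-SVP to B3LYP-D3(BJ)/def2-TZVP//B3LYP-D3(BJ)/def2-SVP moves the barrier, counted from the reactant at its lowest located minimum, by 0.3 kcal/mol, which counts as about the same.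

The third level changes the functional on that same basis set. With it, the step has a 35.0 kcal/mol barrier in electronic energy above the reactant at its lowest located minimum at ωB97X-D/def2-TZVP//B3LYP-D3(BJ)/def2-SVP in the gas phase. Its two sides are separated by a 13.9 kcal/mol reaction energy in electronic energy between the separate, relaxed molecules of the two sides at ωB97X-D/def2-TZVP//B3LYP-D3(BJ)/def2-SVP in the gas phase. In electronic energy in the gas phase, the change from B3LYP-D3(BJ)/def2-SVP to ωB97X-D/def2-TZVP//B3LYP-D3(BJ)/def2-SVP raises the barrier, counted from the reactant at its lowest located minimum, by 5.7 kcal/mol.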